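When this ring ketone gives up its carbonyl carbon, which bonds change between which atoms, and how high is the barrier?

Begin with the drawing, and with what sits on or next to the reacting atoms: `CC(C)(C)[C:9]1=[CH:4][C@@H:8](C)[C:1](=[O:3])[CH2:2]1>>CC(C)(C)[C:9](/[CH:4]=[CH:8]\C)=[CH2:2].[C-:1]#[O+:3]`. The step drawn here, read from left to right, is a cheletropic loss of carbon monoxide from a cyclic ketone to a diene.

The ketone `C[C@@H:8]1[CH:4]=[C:9](C(C)(C)C)[CH2:2][C:1]1=[O:3]` is a ring of five carbons, and going around it you meet C1, C2, C9, C4 and C8. C1 is the carbonyl carbon, double-bonded to O3, and it has two ring neighbours. On one side stands C2, a methylene carbon with two hydrogens. On the other stands C8, a stereocentre that bears a methyl group and one hydrogen. C9 bears the tert-butyl group and is joined to C4 by the one carbon-carbon double bond of the ring. C4 bears one hydrogen. C9 is bonded to C2 and C4 is bonded to C8, so each end of that double bond is linked through one carbon to C1.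

Two bonds break, C8-C1 and C2-C1, and these are the two bonds that hold C1 in the ring. O3 stays on C1, so C1 and O3 depart as one molecule, `[C-:1]#[O+:3]`, in which C1 bears O3 alone. C1-O3 is a double bond in the ketone and a triple bond in carbon monoxide.

In the carbon chain left behind, C8-C4 rises to a double bond, C9-C2 rises to a double bond, and C4-C9 drops to a single bond. The product `[CH2:2]=[C:9](/[CH:4]=[CH:8]\C)C(C)(C)C` is an open diene: C2 is now a methylene end on C9, which keeps the tert-butyl group, and C8 keeps its methyl group but is no longer a stereocentre.

Both barriers count from the reactant at its lowest located minimum, at B3LYP-D3(BJ)/def2-SVP in the gas phase, with geometries and harmonic frequencies of that level; in this class one molecule passes through the saddle point. Vibrations keep half a quantum each even at absolute zero: the zero-point energy; its change on the way to the saddle point goes into the barrier. 58.6 kcal/mol in electronic energy, 56.1 kcal/mol with zero-point energy: a correction of -2.5 kcal/mol. 383 reactions of the class are counted: their median correction is -2.5 kcal/mol, and four of five run from -2.8 kcal/mol to -2.3 kcal/mol. What to try on a further reaction of the class: take off 2.5 kcal/mol, allow a margin of 0.3 kcal/mol; at least four cases in five stayed inside that. Here: 56.1 kcal/mol with the median correction, 56.1 kcal/mol by the calculation: 0.0 kcal/mol apart, inside the margin.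

How often such an estimate holds was counted on some computed cases of the class; for further cases it may hold less often.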